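The forecaster saw the structures, the bonds that change, the level, the medium and the question, and it saw no number from the calculation. The step before it was `C=C[N:8]=[N+:4]=[N-:2].C=CC(=O)[CH:7]=[CH2:5]>>C=CC(=O)[C@H:7]1[N:8](C=C)[N:4]=[N:2][CH2:5]1`. The step drawn here, read from left to right, is a 1,3-dipolar cycloaddition of an azide to an alkene. Partner A is `C=C[N:8]=[N+:4]=[N-:2]`, which bears N2, N4 and N8, and partner B is `C=CC(=O)[CH:7]=[CH2:5]`, which bears C5 and C7. In the drawing, N8 bears a vinyl group and N2 is the terminal nitrogen of the azide. C5 is the methylene end of the reacting double bond, and C7 bears the carbonyl group. Two bonds form, N8-C7 and N2-C5, and the product holds a five-membered ring.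

The forecaster reasoned that the carbonyl group would pull density from the alkene and leave C5 the most electron-poor site. On the azide, it mistook N2 for the most nucleophilic end and N8 for the more electrophilic centre, though in an azide the substituted nitrogen is the nucleophilic end and the terminal nitrogen the electrophilic one. The forecaster expected N2 to reach toward C5 and N2-C5 to be the shorter forming bond at the transition state. The vinyl group on N8 and the carbonyl group on C7 were expected to keep N8-C7 the longer of the two. For the height of the step, the forecaster reasoned that the azide would be only a moderate partner and that the carbonyl group would lower the barrier relative to a plain alkene. It judged that both new bonds would still be long at the transition state, and it concluded that the transition state would be early.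

The calculation locates a saddle point with a single imaginary frequency of 365i cm-1. Along the path the bonds change in one stage. The optimised structure has an N8-C7 distance of 2.16 Å at the transition state. The forecast of 2.40 Å for N8-C7 was 0.24 Å too long. The other forming bond stands at an N2-C5 distance of 2.07 Å. The forecast of 2.15 Å for N2-C5 was 0.08 Å too long, which counts as a hit. For comparison, the product end of the path has an N8-C7 distance of 1.47 Å at the product end of the path and an N2-C5 distance of 1.48 Å.

The frontier orbitals of the two partners come next. The gap from the HOMO of partner A to the LUMO of partner B at B3LYP-D3(BJ)/def2-SVP, 4.5 eV, is smaller than the gap from the HOMO of partner B to the LUMO of partner A at B3LYP-D3(BJ)/def2-SVP, 5.9 eV.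

Then the height of the step. Unless something else is named, barriers are counted from the complex of the two partners and given in enthalpy, in the gas phase, at ωB97M-V/def2-TZVP//B3LYP-D3(BJ)/def2-SVP. One reference figure is a barrier that comes to 11.4 kcal/mol above the separated molecules, in electronic energy at B3LYP-D3(BJ)/def2-SVP in the gas phase. The 22.4 kcal/mol of electronic energy to distort partner A, the 6.7 kcal/mol of electronic energy to distort partner B and the electronic interaction energy of -17.7 kcal/mol between them add up to the barrier of 11.4 kcal/mol in electronic energy above the separated molecules at B3LYP-D3(BJ)/def2-SVP in the gas phase. For the step as drawn, the calculation finds a barrier that comes to 20.8 kcal/mol above the complex of the two partners, in enthalpy at ωB97M-V/def2-TZVP//B3LYP-D3(BJ)/def2-SVP in the gas phase. The blind forecast of 17.0 kcal/mol for the barrier in enthalpy above the complex of the two partners at ωB97M-V/def2-TZVP//B3LYP-D3(BJ)/def2-SVP in the gas phase was 3.8 kcal/mol too low. The two ends of the path are separated by a -23.6 kcal/mol reaction energy between the minima at the two ends of the path, in enthalpy at ωB97M-V/def2-TZVP//B3LYP-D3(BJ)/def2-SVP in the gas phase.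

What remains is the look of the saddle point. Bond orders are Wiberg bond orders in the IAO basis and charges are IAO charges, at B3LYP-D3(BJ)/def2-SVP. The two new bonds stand at a bond order of 0.30 for N8-C7 at the transition state and a bond order of 0.41 for N2-C5. Beside them come a bond order of 1.40 for N8-N4, a bond order of 1.49 for C7-C5 and a bond order of 2.08 for N4-N2. N8-C7 has made 31% of its change in bond order, and N2-C5 has made 41% of its change in bond order. The two forming bonds have made 36% of their change in bond order on average. The blind forecast that the transition state would be early holds: the saddle point is early.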